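Take the step as drawn, `[CH:2]#[N+:8][NH-:6].C[C:7](c1cccs1)=[O:9]>>C[C@@:7]1(c2cccs2)[NH:6][N:8]=[CH:2][O:9]1`, and look at what sits on the reacting atoms. C7 is the carbonyl carbon: it carries a methyl group and a thiophene ring, and its double bond goes to O9. And the other molecule? C2 bears one hydrogen and a triple bond to N8, N8 has the formal positive charge, and N6 has one hydrogen and the formal negative charge.

Which bonds must change? C2-O9 forms and N6-C7 forms, while O9-C7 drops to a single bond and C2-N8 drops to a double bond. The product you get is a five-membered ring of C7, N6, N8, C2 and O9, with the methyl group and the thiophene ring both on C7.

As drawn, from left to right, this step is a 1,3-dipolar cycloaddition of a nitrile imine to a carbonyl group.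

Where do the structures come from? The saddle point and the minima on both sides were optimised at B3LYP-D3(BJ)/def2-SVP, and every other level here is a single point on those geometries. At the saddle point the reacting atoms form a ring of five atoms. So you have two open questions: how high is the barrier, and how far does that number differ from level to level?

Before any energy, note the convention: unless something else is named, an energy here is an electronic energy at B3LYP-D3(BJ)/def2-SVP in the gas phase and a barrier is counted from the separated molecules. The step starts from a 7.2 kcal/mol barrier at B3LYP-D3(BJ)/def2-SVP in the gas phase, in electronic energy, above the separated molecules. What about a second basis set? There the calculation has a 10.4 kcal/mol barrier at B3LYP-D3(BJ)/def2-TZVP//B3LYP-D3(BJ)/def2-SVP in the gas phase, in electronic energy, above the separated molecules. And a second functional? For that level the computed value is a 6.7 kcal/mol barrier at PBE0-D3(BJ)/def2-SVP//B3LYP-D3(BJ)/def2-SVP in the gas phase, in electronic energy, above the separated molecules.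

Now turn to the two ends of the path. For the step as a whole, you start with a -43.5 kcal/mol reaction energy at B3LYP-D3(BJ)/def2-SVP in the gas phase, in electronic energy, between the separate, relaxed molecules of the two sides. The second basis set comes with a -38.1 kcal/mol reaction energy at B3LYP-D3(BJ)/def2-TZVP//B3LYP-D3(BJ)/def2-SVP in the gas phase, in electronic energy, between the separate, relaxed molecules of the two sides. The second functional comes with a -51.6 kcal/mol reaction energy at PBE0-D3(BJ)/def2-SVP//B3LYP-D3(BJ)/def2-SVP in the gas phase, in electronic energy, between the separate, relaxed molecules of the two sides.

How far apart are the barriers, then? Begin with the basis set: from B3LYP-D3(BJ)/def2-SVP to B3LYP-D3(BJ)/def2-TZVP//B3LYP-D3(BJ)/def2-SVP the barrier, counted from the separated molecules, rises by 3.2 kcal/mol; both barriers are in electronic energy in the gas phase. Finally, the second functional: from B3LYP-D3(BJ)/def2-SVP to PBE0-D3(BJ)/def2-SVP//B3LYP-D3(BJ)/def2-SVP the barrier, counted from the separated molecules, moves by 0.5 kcal/mol: the two values count as about the same; both barriers are in electronic energy in the gas phase. Outside that comparison, ωB97M-V/def2-TZVP, which benchmarks usually find more accurate, gives this step a reaction energy of -50.6 kcal/mol on the same geometries.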